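A: The forecaster could see the structures and which bonds change, and it could see no number of the calculation. The step as drawn is `C[C:1](=O)[O:4]/[CH:5]=[CH:8]\[CH:7]=[N:6]\c1ccccc1Cl>>C[C:1](=O)[N:6](c1ccccc1Cl)/[CH:7]=[CH:8]\[CH:5]=[O:4]`.

B: What can anyone read off that drawing?

A: The acetyl group sits on O4 on the left side and on N6 on the right. O4 and N6 are linked through C5, C8 and C7. An aryl ring with an ortho chlorine stands on N6 on both sides.

B: And what must change?

A: N6-C1 forms and O4-C1 breaks. C7-C8 rises to a double bond, and so does C5-O4. N6-C7 drops to a single bond, and so does C8-C5.

B: Name the step, then.

A: As drawn, from left to right, this step is a 1,5-shift of an acyl group from oxygen to nitrogen.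

B: What did the forecaster make of the height of the barrier?

A: The forecaster reasoned that the lone pair on N6 could reach C1. The forecaster argued that the aryl ring and its chlorine should weaken N6 as a nucleophile. The forecaster judged that the ester carbonyl would be activated only modestly, since the leaving oxygen belongs to a conjugated chain. Both points should make for a barrier on the hard side, in the forecaster's view.

B: And the transition state itself?

A: The forecaster pictured C1 partly pyramidalised between the two heteroatoms. It expected N6-C1 to be still long and O4-C1 to be already stretched. The forecaster concluded that making and breaking would be comparably advanced, and that the transition state would therefore be central.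

B: Now the calculation. What are the energies of the step?

A: First the convention: the level is ωB97M-V/def2-TZVP//B3LYP-D3(BJ)/def2-SVP in the gas phase and the energies are given in free energy (low modes after Grimme, 1 M), unless something else is named; a barrier is counted from the reactant at its lowest located minimum. Between the two ends of the step the calculation has a reaction energy of -4.6 kcal/mol in free energy (low modes after Grimme, 1 M) between the separate, relaxed molecules of the two sides at ωB97M-V/def2-TZVP//B3LYP-D3(BJ)/def2-SVP in the gas phase. Crossing from one to the other takes a barrier in free energy (low modes after Grimme, 1 M) above the reactant at its lowest located minimum at ωB97M-V/def2-TZVP//B3LYP-D3(BJ)/def2-SVP in the gas phase that comes to 15.8 kcal/mol. The blind forecast of 26.0 kcal/mol for the barrier in free energy (low modes after Grimme, 1 M) above the reactant at its lowest located minimum at ωB97M-V/def2-TZVP//B3LYP-D3(BJ)/def2-SVP in the gas phase was 10.2 kcal/mol too high.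

B: Take the forming bond next. What are its distances?

A: The product has N6-C1 measuring 1.43 Å at the product end of the path, and the optimised saddle structure has N6-C1 measuring 1.84 Å at the transition state. The forecast of 1.95 Å for N6-C1 was 0.11 Å too long, which counts as a hit.

B: And the bond that breaks?

A: The reactant has O4-C1 measuring 1.39 Å at the reactant end of the path, and the transition state has O4-C1 measuring 1.60 Å at the transition state. The forecast of 1.75 Å for O4-C1 was 0.15 Å too long, which counts as a hit. For the electrons, the bond orders are of Wiberg's kind, in the IAO basis and the charges are IAO charges, at B3LYP-D3(BJ)/def2-SVP.

B: What do the two drawn bonds carry?

A: The transition state carries an N6-C1 bond order of 0.47 at the transition state and an O4-C1 bond order of 0.62.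

B: And the chain between O4 and N6?

A: Its carbon-carbon bonds stand at a C7-C8 bond order of 1.27 and a C8-C5 bond order of 1.50. Its two bonds to the heteroatoms stand at a C5-O4 bond order of 1.31 and an N6-C7 bond order of 1.59.

B: What of the charges on the atoms that trade the acetyl group?

A: The reactant has a charge of -0.27 e on N6 at the reactant end of the path, and the transition state has a charge of -0.19 e on N6 at the transition state. For the oxygen, the reactant has a charge of -0.32 e on O4 at the reactant end of the path, and the transition state has a charge of -0.35 e on O4 at the transition state. For the acetyl carbon, the reactant has a charge of 0.54 e on C1 at the reactant end of the path, and the transition state has a charge of 0.51 e on C1 at the transition state.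

B: Where on the path does all this place the transition state?

A: N6-C1 has covered 45% of the way to its product bond order, and O4-C1 has covered 35% of the way to its product bond order. On average the two forming and breaking bonds stand at 40% of their change in bond order. The blind forecast that the transition state would be central does not hold: this is an early transition state.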